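`CC[C:1]([CH:3]=[CH2:8])=[CH2:4].Clc1ccccc1[CH:5]=[O:6]`

The question: what does changing the group on C5 from 2-chlorophenyl to difluoromethyl do to the barrier and the transition state of this cycloaddition, `CC[C:1]([CH:3]=[CH2:8])=[CH2:4].Clc1ccccc1[CH:5]=[O:6]>>CC[C:1]1=[CH:3][CH2:8][C@H:5](c2ccccc2Cl)[O:6][CH2:4]1`?

As drawn, the diene `[CH2:8]=[CH:3][C:1](=[CH2:4])CC` carries an ethyl group on C1, next to its terminal carbon C4, while its other terminal carbon C8 is bonded to C3 and bears no group. The partner is an aldehyde, `[O:6]=[CH:5]c1ccccc1Cl` in one member and `[O:6]=[CH:5]C(F)F` in the other. The varied group sits directly on the carbonyl carbon C5, an atom that gains a bond. C8-C5 forms, C4-O6 forms and a six-membered ring closes. In that ring C3-C1 rises to a double bond, C8-C3 drops to a single bond, C1-C4 drops to a single bond and C5-O6 drops to a single bond.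

The forecaster reasoned that the barrier would depend mainly on the electrophilicity of the carbonyl. It reasoned that the two fluorine atoms would pull density away from the carbonyl and make C5 markedly more electrophilic. The forecaster expected the aromatic ring to conjugate with the carbonyl and to stabilise the reactant aldehyde. The ortho chlorine was expected to withdraw only weakly through the ring. The forecaster concluded that the difluoromethyl aldehyde should have the lower barrier and estimated the size of the gap.

Unless something else is named, an energy here is an electronic energy at ωB97M-V/def2-TZVP on geometries from B3LYP-D3(BJ)/def2-SVP in the gas phase and a barrier is counted from the separated molecules. The blind forecast that the difluoromethyl member would have the lower barrier holds: the barrier in electronic energy above the separated molecules at ωB97M-V/def2-TZVP//B3LYP-D3(BJ)/def2-SVP in the gas phase for the difluoromethyl member, 19.8 kcal/mol, is lower than that for the 2-chlorophenyl member, 23.7 kcal/mol. On the size of the gap, the blind forecast of 4.0 kcal/mol for the gap by which the difluoromethyl member would lie below the other, both barriers taken in electronic energy above the separated molecules at ωB97M-V/def2-TZVP//B3LYP-D3(BJ)/def2-SVP in the gas phase, came out 0.1 kcal/mol too large, which counts as a hit. In the calculation, the barrier in electronic energy above the separated molecules at ωB97M-V/def2-TZVP//B3LYP-D3(BJ)/def2-SVP in the gas phase of the difluoromethyl member lies 3.9 kcal/mol below that of the 2-chlorophenyl member.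

The transition states come next, taken bond by bond. The varied group stands on C5, and the next bond to ask about is C8-C5. C8-C5 at the transition state of the difluoromethyl member, 2.03 Å, is shorter than that bond at the transition state of the 2-chlorophenyl member, 2.08 Å. The other new bond closes between the carbonyl oxygen O6 and the diene end C4. C4-O6 at the transition state of the 2-chlorophenyl member, 1.97 Å, is shorter than that bond at the transition state of the difluoromethyl member, 2.10 Å.

By bond order is meant the Wiberg bond order in the IAO basis, at B3LYP-D3(BJ)/def2-SVP. Across the pair, the mean share of their change in bond order that the two forming bonds have made at the transition state of the 2-chlorophenyl member, 44%, and that at the transition state of the difluoromethyl member, 39%, are about the same. How evenly do the two forming bonds change? The synchronicity at the transition state of the difluoromethyl member, 0.83, is smaller than that at the transition state of the 2-chlorophenyl member, 0.96. As for the place on the path, the transition state of the 2-chlorophenyl member is central, and the transition state of the difluoromethyl member is early.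

The step ends at the ring product, `CCC1=CC[C@H](c2ccccc2Cl)OC1` or `CCC1=CC[C@@H](C(F)F)OC1`; for these two, the reaction energy in electronic energy between the separate, relaxed molecules of the two sides at ωB97M-V/def2-TZVP//B3LYP-D3(BJ)/def2-SVP in the gas phase for the difluoromethyl member, -34.4 kcal/mol, is lower than that for the 2-chlorophenyl member, -27.5 kcal/mol. A second pair of barriers comes from the geometry step itself: the barrier in electronic energy above the separated molecules at B3LYP-D3(BJ)/def2-SVP in the gas phase for the difluoromethyl member, 13.1 kcal/mol, is lower than that for the 2-chlorophenyl member, 17.8 kcal/mol.

Does the C4-O6 distance at the transition state go along with the barrier in this pair?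

In this pair the lower barrier in electronic energy above the separated molecules at ωB97M-V/def2-TZVP//B3LYP-D3(BJ)/def2-SVP in the gas phase goes with the longer C4-O6 distance at the transition state.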